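How can one saddle point have several barriers, and which of them is "the barrier" of this step?

Let us begin with the drawing and read it from the left: `C[C:6]#[N+:9][CH-:3]/[C:1](C)=[C:8](/Br)[CH3:7]>>C/[CH:6]=[N:9]/[CH:3]=[C:1](/C)[C:8](Br)=[CH2:7]`. C6 carries a methyl group and is tied to N9 by a triple bond, with the positive formal charge on N9. N9 is bound to C3, a carbon with one hydrogen and the negative formal charge. C3 is bound to C1, which carries a second methyl group and a double bond to C8. C8 carries bromine and the methyl carbon C7, and H7 is one of the hydrogens on C7. On the right-hand side the former H7 stands on C6, bromine is still on C8, and the formal charges are gone. So H7-C7 breaks and H7-C6 forms. In the same step C7-C8 rises to a double bond, C1-C3 rises to a double bond, C6-N9 drops to a double bond and C8-C1 drops to a single bond.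

The step drawn here, read from left to right, is a [1,6] shift of hydrogen from a methyl group, cis to the dipole on the far carbon of the vinyl group, to the nitrile carbon of a C-vinyl nitrile ylide, giving a 2-azatriene.

Three things are open. How high is the saddle point on the way from left to right? From which point is that height counted? What becomes of the number when the level of theory changes on the same geometries, and when a surrounding medium enters? Every number that comes now belongs to one and the same saddle point.

We begin by fixing a convention. The level is ωB97M-V/def2-TZVP//B3LYP-D3(BJ)/def2-SVP in the gas phase, the energies are given in electronic energy and a barrier is counted from the reactant at its lowest located minimum, unless something else is named. Under that convention, this step has a barrier that comes to 14.4 kcal/mol above the reactant at its lowest located minimum, in electronic energy at ωB97M-V/def2-TZVP//B3LYP-D3(BJ)/def2-SVP in the gas phase.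

Now for the starting point of the count. The minimum at the reactant end of the path is a starting point of its own. Counted from there, the same saddle point has a barrier that comes to 13.1 kcal/mol above the minimum at the reactant end of the path, in electronic energy at ωB97M-V/def2-TZVP//B3LYP-D3(BJ)/def2-SVP in the gas phase.

Next, keep the geometries and change the level. Here the four values stand side by side: on the geometries optimised at B3LYP-D3(BJ)/def2-SVP, the saddle point's and those of the minima on both sides, the barrier in electronic energy above the reactant at its lowest located minimum in the gas phase comes to 11.8 kcal/mol at B3LYP-D3(BJ)/def2-SVP, 12.9 kcal/mol at B3LYP-D3(BJ)/def2-TZVP, 13.7 kcal/mol at ωB97X-D/def2-TZVP and 14.4 kcal/mol at ωB97M-V/def2-TZVP. Set against the level that produced the geometries, from B3LYP-D3(BJ)/def2-SVP to B3LYP-D3(BJ)/def2-TZVP//B3LYP-D3(BJ)/def2-SVP the barrier, counted from the reactant at its lowest located minimum, rises by 1.1 kcal/mol; both barriers are in electronic energy in the gas phase. The next comparison has the same starting level: from B3LYP-D3(BJ)/def2-SVP to ωB97X-D/def2-TZVP//B3LYP-D3(BJ)/def2-SVP the barrier, counted from the reactant at its lowest located minimum, rises by 1.9 kcal/mol; both barriers are in electronic energy in the gas phase.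

Three shifts of the same barrier come last. For the first, going from the gas phase to a conductor-like polarizable continuum model of toluene at B3LYP-D3(BJ)/def2-SVP, in electronic energy, moves the barrier, counted from the reactant at its lowest located minimum, by 0.5 kcal/mol: the two values count as about the same. For the second, going from the gas phase to a conductor-like polarizable continuum model of acetonitrile at B3LYP-D3(BJ)/def2-SVP, in electronic energy, moves the barrier, counted from the reactant at its lowest located minimum, by 0.9 kcal/mol: the two values count as about the same. For the third, going from the gas phase to the SMD (solvation model based on density) continuum model of acetonitrile at B3LYP-D3(BJ)/def2-SVP, in electronic energy, raises the barrier, counted from the reactant at its lowest located minimum, by 1.5 kcal/mol.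

Where does the step lead? It ends in the product on the right of the drawing. The step has a reaction energy of -23.7 kcal/mol between the minima at the two ends of the path, in electronic energy at ωB97M-V/def2-TZVP//B3LYP-D3(BJ)/def2-SVP in the gas phase. The path shows a reaction energy of -18.3 kcal/mol between the minima at the two ends of the path, in electronic energy at B3LYP-D3(BJ)/def2-SVP in the gas phase.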